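Q: If one saddle point can be quoted as several numbers, which of them is the barrier?

A: Let us take one case and start from the drawing: `CCC[C:5]#[N+:6][S-:3].C1C[C:4](=[O:2])C1>>CCC[C:5]1=[N:6][S:3][O:2][C:4]12CCC2`. A propyl chain stands on C5, and C5 is joined to N6, which is drawn with a positive charge. S3 is at the end of that chain of atoms and is drawn with a negative charge. The other partner is a four-membered carbon ring bearing a carbonyl group. Its carbonyl carbon is C4, with two ring methylene groups beside it, and its oxygen is O2. As drawn, C5-C4 forms and S3-O2 forms, while C4-O2 drops to a single bond and C5-N6 drops to a double bond. As drawn, from left to right, this step is a 1,3-dipolar cycloaddition of a nitrile sulfide to a carbonyl group. This way round is one of two ways in which these two partners could add; calculation alone does not settle which way such partners take in an experiment.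

How high is the saddle point of this step? In which kind of energy, and from which zero? Energies are given in electronic energy at ωB97M-V/def2-TZVP//B3LYP-D3(BJ)/def2-SVP in the gas phase and a barrier is counted from the separated molecules, unless something else is named.

On that convention, the step has a barrier of 22.7 kcal/mol at ωB97M-V/def2-TZVP//B3LYP-D3(BJ)/def2-SVP in the gas phase, in electronic energy, above the separated molecules. Now we walk through the kinds of energy. Zero-point energy is the vibrational energy that a molecule keeps even at absolute zero. Adding that term brings a barrier of 24.2 kcal/mol at ωB97M-V/def2-TZVP//B3LYP-D3(BJ)/def2-SVP in the gas phase, in electronic energy with zero-point energy, above the separated molecules. Enthalpy comes next, with a barrier of 23.4 kcal/mol at ωB97M-V/def2-TZVP//B3LYP-D3(BJ)/def2-SVP in the gas phase, in enthalpy, above the separated molecules. The step of free energy then brings a barrier of 37.9 kcal/mol at ωB97M-V/def2-TZVP//B3LYP-D3(BJ)/def2-SVP in the gas phase, in free energy (harmonic, 1 atm), above the separated molecules. The treatment of the low modes is a further choice, and the calculation has a barrier of 37.8 kcal/mol at ωB97M-V/def2-TZVP//B3LYP-D3(BJ)/def2-SVP in the gas phase, in free energy (low modes after Grimme, 1 atm), above the separated molecules. The standard state is another choice, which gives a barrier of 36.0 kcal/mol at ωB97M-V/def2-TZVP//B3LYP-D3(BJ)/def2-SVP in the gas phase, in free energy (harmonic, 1 M), above the separated molecules. Both choices at once give a barrier of 35.9 kcal/mol at ωB97M-V/def2-TZVP//B3LYP-D3(BJ)/def2-SVP in the gas phase, in free energy (low modes after Grimme, 1 M), above the separated molecules.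

From where do we count? So far the zero has been the separated molecules. The two partners also form a complex, the minimum at the reactant end of the path. The step then has a barrier of 27.1 kcal/mol at ωB97M-V/def2-TZVP//B3LYP-D3(BJ)/def2-SVP in the gas phase, in electronic energy, above the complex of the two partners. The free-energy count from that minimum comes to a barrier of 30.3 kcal/mol at ωB97M-V/def2-TZVP//B3LYP-D3(BJ)/def2-SVP in the gas phase, in free energy (low modes after Grimme, 1 atm), above the complex of the two partners. Counted from the complex of the two partners the barrier in electronic energy at B3LYP-D3(BJ)/def2-SVP in the gas phase is 6.1 kcal/mol higher than counted from the separated molecules. One caution: in a basis of this size each partner borrows the other's basis functions once the two are close, which lowers the complex and the transition state by a few kcal/mol against the separated molecules (basis-set superposition).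

Where does the step lead? The step has a reaction energy of -17.6 kcal/mol at ωB97M-V/def2-TZVP//B3LYP-D3(BJ)/def2-SVP in the gas phase, in electronic energy, between the minima at the two ends of the path. The step also has a reaction energy of -6.4 kcal/mol at B3LYP-D3(BJ)/def2-SVP in the gas phase, in electronic energy, between the minima at the two ends of the path.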